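Look at the reaction as drawn, and at the groups on and next to its reacting atoms: `c1coc([C:5]([CH:7]=[CH2:3])=[O:2])c1.C1C[CH:9]=[CH:4]O1>>c1coc([C:5]2=[CH:7][CH2:3][C@@H:4]3OCC[C@@H:9]3[O:2]2)c1`. As drawn, from left to right, this step is a hetero-Diels-Alder reaction of a heterodiene with an alkene. The heterodiene is `[CH2:3]=[CH:7][C:5](=[O:2])c1ccco1`, and you can read its four reacting atoms in a row: O2, C5, C7, C3. What sits on them? C5 is the carbonyl carbon, doubly bonded to O2. It carries a furan ring, attached through the ring carbon next to the furan oxygen, and it carries the vinyl group made up of C7 and C3. C7 bears one hydrogen; C3 is the methylene end, with two hydrogens. The alkene is `[CH:9]1=[CH:4]OCC1`, a five-membered ring holding one oxygen, with its double bond between C4 and C9. How do you tell those two carbons apart? Each bears one hydrogen, but C4 is bonded directly to the ring oxygen, while C9 is bonded to a ring methylene group.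

Which bonds change? Two bonds form. C3-C4 forms between the methylene end of the vinyl group and the alkene carbon on the ring oxygen. O2-C9 forms between the carbonyl oxygen and the other alkene carbon. C5-O2 drops to a single bond, as do C3-C7 and C4-C9, and C7-C5 rises to a double bond. What is new in `[CH:7]1=[C:5](c2ccco2)[O:2][C@H:9]2CCO[C@H:4]2[CH2:3]1`? A six-membered ring containing O2 now shares C4-C9 with the old five-membered ring, and the furan ring stays on C5, now a carbon of the new ring's double bond.

Gas phase, electronic energies, barriers from the separated molecules; the geometries come from B3LYP-D3(BJ)/def2-SVP. +0.8 kcal/mol: by so much this step's barrier moves from M06-2X/def2-TZVP, 24.1 kcal/mol, to ωB97M-V/def2-TZVP, 24.9 kcal/mol. Over 153 steps of the class, computed alike, that change has a median of +0.4 kcal/mol; its middle eight tenths run from 0.0 kcal/mol to +0.8 kcal/mol: this step lies at the upper edge of that span. The class's median move, +0.4 kcal/mol, is small: what counts on a next step of this class computed alike is the allowance: the barrier at M06-2X/def2-TZVP with the median added came within 0.4 kcal/mol of the barrier at ωB97M-V/def2-TZVP in eight of ten or more of these steps. For this step too the sum came within the allowance: 24.5 kcal/mol, 0.4 kcal/mol from its barrier at ωB97M-V/def2-TZVP.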